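Two bonds have to be made in `F[C:5]F.O=C[C:4](Cl)=[CH2:6]>>O=C[C@:4]1(Cl)[C:5](F)(F)[CH2:6]1`: C5-C6 and C5-C4. Each of them starts from C5, the carbon that carries the two fluorine atoms. C4 bears the chlorine and the carbonyl group, and C6 is the methylene end of the alkene. C6-C4 drops to a single bond. No bond is drawn as breaking, and the product is a three-membered carbon ring. The step drawn here, read from left to right, is an addition of a singlet carbene to an alkene (cyclopropanation).

What this step costs is the open matter. How high is its saddle point above the starting materials? Does one number describe that height, whichever kind of energy is chosen? And from which zero is the height taken?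

What follows is electronic energy at ωB97M-V/def2-TZVP on geometries from B3LYP-D3(BJ)/def2-SVP in the gas phase, with each barrier counted from the separated molecules, wherever nothing else is named. The saddle point carries a 5.7 kcal/mol barrier at ωB97M-V/def2-TZVP//B3LYP-D3(BJ)/def2-SVP in the gas phase, in electronic energy, above the separated molecules. Zero-point energy is the vibrational energy that a molecule retains even in its lowest vibrational state. With that term included, the step has a 7.0 kcal/mol barrier at ωB97M-V/def2-TZVP//B3LYP-D3(BJ)/def2-SVP in the gas phase, in electronic energy with zero-point energy, above the separated molecules. The next kind of energy is enthalpy, where the step has a 6.6 kcal/mol barrier at ωB97M-V/def2-TZVP//B3LYP-D3(BJ)/def2-SVP in the gas phase, in enthalpy, above the separated molecules. Free energy is the next term, and the calculation assigns the step a 17.9 kcal/mol barrier at ωB97M-V/def2-TZVP//B3LYP-D3(BJ)/def2-SVP in the gas phase, in free energy (harmonic, 1 atm), above the separated molecules. The treatment of the low modes is a further choice, and it brings an 18.6 kcal/mol barrier at ωB97M-V/def2-TZVP//B3LYP-D3(BJ)/def2-SVP in the gas phase, in free energy (low modes after Grimme, 1 atm), above the separated molecules. The standard state is the last choice. The harmonic treatment then has a 16.0 kcal/mol barrier at ωB97M-V/def2-TZVP//B3LYP-D3(BJ)/def2-SVP in the gas phase, in free energy (harmonic, 1 M), above the separated molecules, and the Grimme treatment has a 16.7 kcal/mol barrier at ωB97M-V/def2-TZVP//B3LYP-D3(BJ)/def2-SVP in the gas phase, in free energy (low modes after Grimme, 1 M), above the separated molecules.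

Each of these heights starts from the separated molecules. The two partners also form a complex, and the path has a second starting point there. What does the count look like from that minimum? Taken from that complex, the saddle point carries a 7.4 kcal/mol barrier at ωB97M-V/def2-TZVP//B3LYP-D3(BJ)/def2-SVP in the gas phase, in electronic energy, above the complex of the two partners. Free energy from the same zero comes to an 11.1 kcal/mol barrier at ωB97M-V/def2-TZVP//B3LYP-D3(BJ)/def2-SVP in the gas phase, in free energy (harmonic, 1 atm), above the complex of the two partners. The Grimme treatment at the other standard state comes to a 9.8 kcal/mol barrier at ωB97M-V/def2-TZVP//B3LYP-D3(BJ)/def2-SVP in the gas phase, in free energy (low modes after Grimme, 1 M), above the complex of the two partners.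

Where does the step lead? The step has a -44.1 kcal/mol reaction energy at ωB97M-V/def2-TZVP//B3LYP-D3(BJ)/def2-SVP in the gas phase, in electronic energy, between the minima at the two ends of the path. The calculation gives a -47.2 kcal/mol reaction energy at B3LYP-D3(BJ)/def2-SVP in the gas phase, in electronic energy, between the minima at the two ends of the path.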